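`C/[N:1]=[CH:7]/[O:9][CH:3]=O>>C[N:1]([CH:7]=[O:9])[CH:3]=O`

`C/[N:1]=[CH:7]/[O:9][C:3](=O)c1ccc(C#N)cc1>>C[N:1]([CH:7]=[O:9])[C:3](=O)c1ccc(C#N)cc1`

Each of the two reactions drawn here, read from left to right, is a Mumm rearrangement.

The two reactants differ at a single place: C3 bears a hydrogen atom in the hydrogen member and a 4-cyanophenyl group in the 4-cyanophenyl member. In both, N1 carries a methyl group and a double bond to C7, and C7 carries one hydrogen atom and O9. O9 links C7 to C3, the carbon of an acyl group, which also carries its own carbonyl oxygen. In both reactions N1-C3 forms and O9-C3 breaks. In the same step, C7-O9 rises to a double bond and C7-N1 drops to a single bond. The changed group is bonded directly to C3, the atom that forms one of these bonds and loses the other. In the 4-cyanophenyl member, the group is attached through a ring carbon, and its cyano group stands further off, at the ring position opposite that carbon. Both products are imides, with N1 bonded to the methyl group, C7 and C3. The hydrogen member gives a nitrogen bearing two formyl groups. The 4-cyanophenyl member gives a nitrogen bearing one formyl group and the acyl group that holds the ring.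

The zero of both barriers is the reactant at its lowest located minimum; the numbers compared are electronic energies in the gas phase; which barrier is the lower is said only for gaps over 1.0 kcal/mol; one set of geometries, from B3LYP-D3(BJ)/def2-SVP, serves both levels. At B3LYP/def2-SVP the barrier is 23.0 kcal/mol for the hydrogen member and 24.1 kcal/mol for the 4-cyanophenyl member; the gap is 1.1 kcal/mol, and the lower barrier is the hydrogen member's. The hydrogen member's barrier stands at 22.8 kcal/mol and the 4-cyanophenyl member's at 22.4 kcal/mol at B3LYP-D3(BJ)/def2-SVP: 0.4 kcal/mol apart, and so too close to call. Set against B3LYP/def2-SVP, B3LYP-D3(BJ)/def2-SVP moves the hydrogen member's barrier by -0.2 kcal/mol and the 4-cyanophenyl member's by -1.7 kcal/mol; the gap between the two, counted as the 4-cyanophenyl member's barrier less the hydrogen member's, changes from +1.1 kcal/mol to -0.4 kcal/mol, by 1.5 kcal/mol. Taking the counted pairs of the class together, 136 pairs of 109 reactions, a single barrier moves by a median of 1.3 kcal/mol, the gap of a pair by a median of 0.6 kcal/mol, signs left aside; eight of ten gaps stay within 1.4 kcal/mol; counted over the 92 pairs whose gap is called at B3LYP/def2-SVP: the same order at B3LYP-D3(BJ)/def2-SVP in 67, the other order in none, too close to call in 25; this pair is one of those counted. When a further pair of the class is taken up, carry the gap over from B3LYP/def2-SVP to B3LYP-D3(BJ)/def2-SVP unchanged and allow 1.4 kcal/mol, which covers eight cases of ten; the barriers themselves move at least twice as far: 1.3 kcal/mol in the median against 0.6 kcal/mol; how true either level is lies outside these numbers. With 1.5 kcal/mol, the move of this pair's gap lies beyond the allowance of 1.4 kcal/mol; the hydrogen member has the lower barrier at B3LYP/def2-SVP; at B3LYP-D3(BJ)/def2-SVP the two are too close to call.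

How often such an estimate holds was counted on some computed cases of the class; for further cases it may hold less often.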